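`O=Cc1ccc[n:6][c:3]1[N:8]=[N+:2]=[N-:9]>>O=Cc1ccc[n:6]2[n:9][n:2][n:8][c:3]12`

`CCc1ccc[n:6][c:3]1[N:8]=[N+:2]=[N-:9]>>CCc1ccc[n:6]2[c:3]1[n:8][n:2][n:9]2`

The pair shown is made of two reactions of a single class: each time, from left to right as drawn, an azide-tetrazole ring closure.

Common to the formyl member and the ethyl member is the reacting core. On the left-hand side of each stands a pyridine ring in which the ring nitrogen N6 is bonded to C3. C3 carries an open azide chain, attached through N8 and running through N2 to the terminal N9, with a formal positive charge on N2 and a formal negative charge on N9. On the right-hand side of each stands a neutral bicyclic molecule: a five-membered ring of N6, N9, N2, N8 and C3 is fused to the six-membered ring through the atoms N6 and C3. The right-hand side has one bond that the left-hand side lacks, the new bond N6-N9, and as drawn no connection between atoms is gone. The two formal charges of the chain are absent on the right-hand side. The members differ in one group: formyl in the formyl member, ethyl in the ethyl member. On both sides of each reaction that group stands on the ring carbon bonded to C3, next to C3 and two bonds from N6.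

A reaction energy is, for both members, the difference between the reactant and the product, each at its lowest located minimum, left-hand side subtracted from right-hand side; reaction energies are ranked with their signs, the more negative being the lower, and not ranked at 1.0 kcal/mol or less apart; only the level changes; the reaction energies stay electronic and in the gas phase; the four numbers rest on the structures optimised at B3LYP-D3(BJ)/def2-SVP. At B3LYP/def2-SVP the reaction energy of the formyl member is 2.7 kcal/mol and that of the ethyl member 0.2 kcal/mol; the two differ by 2.5 kcal/mol, with the ethyl member the lower. The formyl member's reaction energy at B3LYP-D3(BJ)/def2-SVP amounts to 2.1 kcal/mol, the ethyl member's to -0.3 kcal/mol, so that the ethyl member lies 2.4 kcal/mol lower. The ethyl member's reaction energy less the formyl member's equals the energy of an exchange on paper, in which the ethyl member's reaction runs forwards and the formyl member's backwards. Between B3LYP/def2-SVP and B3LYP-D3(BJ)/def2-SVP the shifts in reaction energy are -0.6 kcal/mol for the formyl member, -0.5 kcal/mol for the ethyl member; the difference between the two changes by 0.1 kcal/mol, from -2.5 kcal/mol to -2.4 kcal/mol. The count for this class covers 447 pairs built from 391 reactions: one reaction energy shifts by 0.7 kcal/mol and a pair's difference by 0.1 kcal/mol (median sizes); in eight pairs out of ten the difference changes by 0.1 kcal/mol at most; ranking is possible at B3LYP/def2-SVP for 166 pairs: at B3LYP-D3(BJ)/def2-SVP the ranking comes out the same in 159, opposite in none, too close to call in 7; this pair was itself counted for the class. For a pair of the class that was not counted, take the difference as it stands at B3LYP/def2-SVP and use that value at B3LYP-D3(BJ)/def2-SVP: eight pairs out of ten stay within 0.1 kcal/mol; the lower member stays the lower in 159 of 166 pairs that can be ranked; for a single reaction energy the median shift is 0.7 kcal/mol: at least twice a difference's 0.1 kcal/mol; whether either level is right in itself, these counts do not say. Held against that rule, this pair's difference changes by 0.1 kcal/mol, within the rule's 0.1 kcal/mol; the ranking is the same both times: the ethyl member lies lower at B3LYP/def2-SVP and at B3LYP-D3(BJ)/def2-SVP.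

How often such an estimate holds was counted on some computed cases of the class; for further cases it may hold less often.

With the geometries unchanged, a better level, ωB97M-V/def2-TZVP, gives reaction energies of -3.6 kcal/mol for the formyl member and -6.1 kcal/mol for the ethyl member. In electronic energy the step for the formyl member is therefore downhill, not uphill.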